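The first thought on seeing the structures goes to the five-membered ring of `C[N:5]1[C:7](=[O:4])[C:1](=O)[C:3](Cl)=[C:6]1C1OCCO1>>C/[N:5]=[C:6](\C1OCCO1)[C:3](Cl)=[C:1]=O.[C-:7]#[O+:4]`. As drawn, from left to right, this step is a loss of carbon monoxide from a pyrrole-2,3-dione to an imidoylketene. The ring is built from N5, C7, C1, C3 and C6. N5 carries a methyl group, C7 and C1 each carry a carbonyl oxygen, C3 carries chlorine, and C6 carries a dioxolanyl group. C3 and C6 share the double bond of the ring, and C7 stands between N5 and C1. O4 is the oxygen on C7. On the right side of the drawing, C7 and O4 form carbon monoxide, and the other four ring atoms stand in an open chain. The methyl group stays on N5, the chlorine on C3 and the dioxolanyl group on C6. Two bonds break, N5-C7 and C7-C1. N5-C6 rises to a double bond, C3-C6 drops to a single bond, C1-C3 rises to a double bond, and C7-O4 rises to a triple bond. In the open chain C1 is the central carbon of a ketene and N5 is an imine nitrogen.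

The forecaster pictured the ring electrons reorganizing into a conjugated chain as the leaving carbonyl carried off its two electrons. It reasoned that the two breaking bonds would be unequal. A bond between two adjacent carbonyl carbons should be intrinsically weak, so C7-C1 should be close to cleavage at the transition state. The forecaster judged N5-C7 to be an amide-type bond of considerably greater strength, and it expected that bond to be only modestly stretched at the transition state. The forecaster argued that carbon monoxide would leave as a very stable small molecule, and that the open chain would be extensively conjugated. The barrier should be lower for this dione ring than for a simple cyclic ketone. One bond should be largely gone at the saddle point, while the other should be only beginning to break. The forecaster concluded that such a transition state would be central overall.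

The level is ωB97M-V/def2-TZVP//B3LYP-D3(BJ)/def2-SVP in the gas phase, the energies are given in electronic energy and a barrier is counted from the minimum at the reactant end of the path, unless something else is named. The ring has to pass a 50.2 kcal/mol barrier at ωB97M-V/def2-TZVP//B3LYP-D3(BJ)/def2-SVP in the gas phase, in electronic energy, above the minimum at the reactant end of the path. The blind forecast of 38.0 kcal/mol for the barrier in electronic energy above the minimum at the reactant end of the path at ωB97M-V/def2-TZVP//B3LYP-D3(BJ)/def2-SVP in the gas phase turned out 12.2 kcal/mol too low. For the step as a whole the calculation places a 36.8 kcal/mol reaction energy at ωB97M-V/def2-TZVP//B3LYP-D3(BJ)/def2-SVP in the gas phase, in electronic energy, between the minima at the two ends of the path.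

The geometry of the saddle point comes next, set beside that of the ring. In the optimised ring the structure has N5-C7 measuring 1.39 Å at the reactant end of the path, and the saddle point has N5-C7 measuring 2.18 Å at the transition state. For that bond, the forecast of 1.62 Å for N5-C7 turned out 0.56 Å too short. The bond between the two carbonyl carbons appears as C7-C1 measuring 1.57 Å at the reactant end of the path and then as C7-C1 measuring 2.38 Å at the transition state. The forecast of 2.20 Å for C7-C1 turned out 0.18 Å too short.

Bond orders describe the saddle point from another side. By bond order is meant the Wiberg bond order in the IAO basis, by charge the IAO charge, at B3LYP-D3(BJ)/def2-SVP. The bond order of N5-C7 at the transition state, 0.26, is larger than that of C7-C1, 0.18. In the remaining chain the calculation has N5-C6 with a bond order of 1.76 at the transition state, C1-C3 with a bond order of 1.50 and C3-C6 with a bond order of 1.11. The leaving fragment has C7-O4 with a bond order of 2.36.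

Charges on three atoms of the ring come next, each beside its value in the reactant. On N5 the ring has a charge of -0.15 e on N5 at the reactant end of the path, and the saddle point has a charge of -0.21 e on N5 at the transition state. For C7 the pair is a charge of 0.38 e on C7 at the reactant end of the path and a charge of 0.16 e on C7 at the transition state. For C1 the pair is a charge of 0.31 e on C1 at the reactant end of the path and a charge of 0.44 e on C1 at the transition state.

Last comes the question of how far the change has gone. Along the path the bonds change in one stage. N5-C7 has covered 79% of the way to its product bond order at the transition state, and C7-C1 has covered 80% of the way to its product bond order. These bonds are thus more evenly broken than in the forecast, which had one of them only beginning to break. The two breaking bonds have made 79% of their change in bond order on average. As for the look of the saddle point, the blind forecast that the transition state would be central does not hold: this is a late transition state.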